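Read as drawn, the reaction `CC[N+:4](=[CH2:9])[O-:2].O=C1OC[CH:7]=[CH:8]1>>CC[N:4]1[CH2:9][C@H:7]2COC(=O)[C@H:8]2[O:2]1` places an ethyl group and the terminal oxygen O2 on N4, and two hydrogens on C9; N4 carries the formal positive charge and O2 the formal negative one.

As drawn, from left to right, this step is a 1,3-dipolar cycloaddition of a nitrone to an alkene.

In the nitrone, C9, N4 and O2 form a chain of three atoms, joined by a double bond between C9 and N4 and a single bond between N4 and O2. The alkene partner is a five-membered lactone, and its double bond between C7 and C8 lies inside the ring. Each of these two carbons bears one hydrogen, but their ring neighbours differ: C8 is bonded to the carbonyl carbon of the lactone, whereas C7 is bonded to the ring methylene group, which in turn bears the ring oxygen.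

Two bonds form. C9-C7 joins the methylene end of the nitrone to the alkene carbon beside the ring methylene group, and O2-C8 joins the nitrone oxygen to the alkene carbon beside the carbonyl group. C9-N4 drops to a single bond, and C7-C8 drops to a single bond. The transition state is exo, and at this saddle point the reacting atoms form a ring of five atoms.

The product contains a new five-membered ring of N4, C9, C7, C8 and O2, fused to the lactone along C7-C8. Its nitrogen is neutral and bears the ethyl group, and C7 and C8 are drawn as stereocentres.

Both barriers are electronic energies in the gas phase, counted from the separated molecules, on geometries from B3LYP-D3(BJ)/def2-SVP.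

Between M06-2X/def2-TZVP and ωB97M-V/def2-TZVP this step's barrier moves by -1.0 kcal/mol: from 14.7 kcal/mol to 13.7 kcal/mol.

The 299 steps of its class computed alike show -0.7 kcal/mol in the median for that change, eight of ten between -1.3 kcal/mol and -0.2 kcal/mol: this step lies inside that span.

Add the class's median to a barrier at M06-2X/def2-TZVP: in eight of ten or more of these steps the sum lay within 0.6 kcal/mol of the barrier at ωB97M-V/def2-TZVP; on a next step of the class allow for as much.

On this step itself 14.7 kcal/mol with the median added gives 14.0 kcal/mol, 0.3 kcal/mol from the 13.7 kcal/mol at ωB97M-V/def2-TZVP: within that allowance.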